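Seeing `O=[C:8]([CH:7]=[N+:9]=[N-:3])[CH2:5]c1ccoc1>>[N:3]#[N:9].O=[C:8]=[CH:7][CH2:5]c1ccoc1`, the forecaster thought of the diazo group as an excellent leaving group. The step drawn here, read from left to right, is a Wolff rearrangement. What does the drawing itself settle? On the left, C7 carries the diazo group and stands next to the carbonyl carbon C8, and C8 bears C5, the methylene carbon joined to the furan ring. On the right, the two nitrogens have left as dinitrogen, C5 sits on C7, and C8 is the central carbon of a ketene. So C5-C7 forms, while C5-C8 and C7-N9 break, and C8-C7 rises to a double bond and N3-N9 to a triple bond.

The drawing gives no height and no distance, so what was reasoned from it has to be kept apart from what is known. The forecaster assumed that C5 would migrate as an ordinary primary alkyl group. It reasoned that the carbonyl would stabilize the starting material by delocalizing charge from C7, and that this would add to the barrier. The forecaster expected C7-N9 to be stretched beyond a normal single bond at the transition state, with C5 still some way from C7. Both sets of bonding changes should be partly advanced there. The forecaster concluded that the transition state would be central.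

Now each of these has to be checked in turn. Is there a saddle point to measure at all? The calculation locates one, with a single imaginary frequency of 334i cm-1. How far has the leaving nitrogen got by then? Compare C7-N9 at 1.31 Å at the reactant end of the path with C7-N9 at 2.09 Å at the transition state. The forecast of 1.90 Å for C7-N9 was 0.19 Å too short.

And the migrating carbon, how close has it come to its new partner? Two points frame that question: C5-C7 at 1.52 Å at the product end of the path, and C5-C7 at 2.25 Å at the transition state. The forecast of 2.10 Å for C5-C7 was 0.15 Å too short, which counts as a hit. The bond that C5 must give up still has to be looked at, and the optimised structures have C5-C8 at 1.52 Å at the reactant end of the path and C5-C8 at 1.62 Å at the transition state.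

Distances alone give the look of the transition state only in part, since each bond starts and ends at its own length. What has to be known is how far each bond has come. Here by bond order is meant the Wiberg bond order in the IAO basis, by charge the IAO charge, at B3LYP-D3(BJ)/def2-SVP. Bond by bond, C7-N9 has made 80% of its change in bond order at the transition state, C5-C7 has made 16% of its change in bond order and C5-C8 has made 22% of its change in bond order. The three forming and breaking bonds have made 40% of their change in bond order on average. The blind forecast that the transition state would be central does not hold: the transition state is early.

How are the changes paced along the path? The path runs in one stage. Along the path C5-C7 lags behind C7-N9, and along the path C5-C8 lags behind C7-N9. Which motion does the imaginary mode carry? C7-N9 makes up 78% of the stretching of the three forming and breaking bonds in the imaginary mode, and C5-C7 makes up 17% of the stretching of the three forming and breaking bonds in the imaginary mode. Does the charge on the leaving end tell anything as well? Compare N9 with a charge of 0.26 e at the reactant end of the path with N9 with a charge of 0.04 e at the transition state.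

That leaves the question of height, and for an answer the energy has to be defined with care. For the energies, what follows is free energy (low modes after Grimme, 1 atm) at ωB97X-D/def2-TZVP on geometries from B3LYP-D3(BJ)/def2-SVP in the gas phase wherever nothing else is named, with each barrier counted from the reactant at its lowest located minimum. The whole step has a reaction energy in free energy (low modes after Grimme, 1 atm) between the separate, relaxed molecules of the two sides at ωB97X-D/def2-TZVP//B3LYP-D3(BJ)/def2-SVP in the gas phase that comes to -41.5 kcal/mol. Does the continuum around the molecule change the climb? In one case, going from the gas phase to the SMD (solvation model based on density) continuum model of acetonitrile at B3LYP-D3(BJ)/def2-SVP, in electronic energy, moves the barrier, counted from the reactant at its lowest located minimum, by 0.2 kcal/mol, which counts as about the same. How much depends on the functional and basis set, and how high is the climb itself? On the geometries optimised at B3LYP-D3(BJ)/def2-SVP, the saddle point's and those of the minima on both sides, the barrier in free energy (low modes after Grimme, 1 atm) above the reactant at its lowest located minimum in the gas phase comes to 40.0 kcal/mol at B3LYP-D3(BJ)/def2-SVP, 40.2 kcal/mol at PBE0-D3(BJ)/def2-TZVP, 32.1 kcal/mol at ωB97M-V/def2-TZVP, 42.5 kcal/mol at ωB97X-D/def2-SVP and 37.5 kcal/mol at ωB97X-D/def2-TZVP. The blind forecast of 29.0 kcal/mol for the barrier in free energy (low modes after Grimme, 1 atm) above the reactant at its lowest located minimum at ωB97X-D/def2-TZVP//B3LYP-D3(BJ)/def2-SVP in the gas phase was 8.5 kcal/mol too low.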